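A: The forecaster saw the structures, the bonds that change and the question asked, and no number of the calculation reached it. Here is the step: `n1cn(S(=O)(=O)c2[c:5]([cH:7][c:2]3c(c2)CCCC3)OC)cc1C.[CH3:3]>>C1(S(=O)(n2cnc(C)c2)=O)[C:5](OC)[C@H:7]([CH3:3])[C:2]2CCCCC=2C=1`.

B: What does the drawing itself say?

A: The change drawn is an addition of a small carbon radical to a ring carbon of a six-membered aromatic ring. In the reactant, C7 carries a hydrogen and stands between C5, which bears the methoxy group, and C2, a carbon shared by the two rings. C3 is the carbon of the methyl radical, and C7-C3 is the one bond that forms. In the product, C5-C7 and C7-C2 are drawn as single bonds, and C7 carries a hydrogen and the methyl group.

B: What cost did the forecaster weigh?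

A: The forecaster reasoned that the ring would give up its aromatic character. It thought the new bond and the spread of the odd electron would repay only part of that cost. A plain arene should therefore show a clear electronic barrier.

B: What should the substituents do?

A: The forecaster expected the methoxy group on C5 to stabilise the spin next to it. The alkyl substitution at C2 should help slightly. The sulfonyl group was thought to act through its electron withdrawal alone. Together these effects should bring the electronic barrier slightly below that of benzene.

B: That would be an electronic barrier. What about the free energy?

A: The forecaster reasoned that joining two species into one should cost translational and rotational entropy on top of it. The forecaster inferred its free energy barrier from those two parts.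

B: And the geometry?

A: The forecaster reasoned that an exothermic step should have an early transition state. It expected the forming C7-C3 bond to be long there.

B: What does the calculation rest on?

A: Barriers count from the separated molecules, as gas-phase free energy (low modes treated after Grimme, at 298 K and 1 atm). The energies and coordinates stem from OrbMol v2, which is a neural network potential.

B: What is the barrier?

A: The step has an 18.2 kcal/mol barrier; the blind guess of 17.0 kcal/mol for the barrier proved 1.2 kcal/mol too low. The path was traced from a single starting conformer.

B: And the two sides against each other?

A: The step comes out with a reaction energy of -4.6 kcal/mol between the separated, relaxed molecules of both sides.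

B: What of the ring bonds C5-C7 and C7-C2?

A: The reactant has a C5-C7 length of 1.38 Å at the start of the path and a C7-C2 distance of 1.40 Å at the path's start. The transition state has C5-C7 at 1.41 Å at the saddle and a C7-C2 distance of 1.42 Å at the saddle point. The product has C5-C7 of length 1.50 Å at the path's end and a C7-C2 distance of 1.51 Å at the product end.

B: And the new bond?

A: The product shows C7-C3 at 1.55 Å at the path's product end. The computed saddle point has C7-C3 of length 2.17 Å at the saddle, and the forecast of 2.27 Å for C7-C3 turned out 0.10 Å too long. The potential approximates ωB97M-V/def2-TZVPD. A fit to DFT on similar steps raised the energy of the separated reactants by four tenths of a kcal/mol.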